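`CC[C@@H:7](C)[c:4]1[n:5][o:3][c:6](=O)[o:1]1>>CC[C@@H:7](C)[N:5]=[C:4]=[O:1].O=[C:6]=[O:3]`

`CC(=O)OC[C@@H:7](C)[c:4]1[n:5][o:3][c:6](=O)[o:1]1>>CC(=O)OC[C@@H:7](C)[N:5]=[C:4]=[O:1].O=[C:6]=[O:3]`

Read from left to right, both reactions drawn here are of one class: each is a loss of carbon dioxide from a dioxazolone to an isocyanate (the Lossen type).

What stays the same in the ethyl member and the acetoxymethyl member: the whole dioxazolone and the way it comes apart. Each reactant carries a ring of five atoms. Going round it: C4, N5, O3, C6, O1, back to C4. C6 also holds a carbonyl oxygen outside the ring, and C4 holds the side chain through C7. C7 is a stereocentre, with a hydrogen and a methyl group on it in both members. Bond changes, identical for both: C7-N5 forms, while C7-C4, N5-O3 and C6-O1 break. C7 therefore trades C4 for N5 as its partner, and the ring is gone.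

The one difference is the remaining group on C7: an ethyl group in the ethyl member, and in the acetoxymethyl member a methylene carbon carrying the oxygen of an acetate ester. This group sits directly on C7, an atom that gains one bond and loses one. Neither group has an atom among those labelled as reacting. Each reaction gives two products: carbon dioxide, made of C6, O3 and the carbonyl oxygen on C6, and an isocyanate with N5, C4 and O1 in a row, N5 bonded to C7 and the varied group still on C7.

The two barriers have the same kind of zero: the reactant at its lowest located minimum; which barrier is the lower is said only for gaps over 1.0 kcal/mol; the geometries come from B3LYP-D3(BJ)/def2-SVP for both levels; electronic energy and the gas phase apply to every barrier here.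

At B3LYP-D3(BJ)/def2-SVP the barrier is 36.8 kcal/mol for the ethyl member and 37.9 kcal/mol for the acetoxymethyl member; the gap is 1.1 kcal/mol, and the lower barrier is the ethyl member's.

The ethyl member's barrier stands at 33.6 kcal/mol and the acetoxymethyl member's at 35.0 kcal/mol at B3LYP-D3(BJ)/def2-TZVP; between the two lies a gap of 1.4 kcal/mol, the ethyl member being the lower.

Between B3LYP-D3(BJ)/def2-SVP and B3LYP-D3(BJ)/def2-TZVP the two barriers move by -3.2 kcal/mol (the ethyl member) and -2.9 kcal/mol (the acetoxymethyl member); taken as the acetoxymethyl member's barrier less the ethyl member's, the gap is +1.1 kcal/mol at B3LYP-D3(BJ)/def2-SVP and +1.4 kcal/mol at B3LYP-D3(BJ)/def2-TZVP, a move of 0.3 kcal/mol.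

Across 269 counted pairs of 190 reactions in this class, barriers move by 4.1 kcal/mol in the median, gaps by 0.1 kcal/mol, each taken without its sign; in eight of ten pairs the gap moves by 0.3 kcal/mol at most; where the gap is called at B3LYP-D3(BJ)/def2-SVP, in 63 pairs, the order holds at B3LYP-D3(BJ)/def2-TZVP in 49, turns in none and is too close to call in 14; the count takes in this pair too.

With a further pair of the class in view, the estimate of the gap at B3LYP-D3(BJ)/def2-TZVP is the gap at B3LYP-D3(BJ)/def2-SVP, to within 0.3 kcal/mol in eight cases of ten; the barriers themselves move at least twice as far: 4.1 kcal/mol in the median against 0.1 kcal/mol; how true either level is lies outside these numbers.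

This pair's gap moves by 0.3 kcal/mol, within the allowance of 0.3 kcal/mol; the ethyl member has the lower barrier at B3LYP-D3(BJ)/def2-SVP and at B3LYP-D3(BJ)/def2-TZVP alike: the order holds.

How often such an estimate holds was counted on some computed cases of the class; for further cases it may hold less often.

The barriers are better taken from ωB97M-V/def2-TZVP, which on the same geometries gives 40.9 kcal/mol for the ethyl member and 42.4 kcal/mol for the acetoxymethyl member.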